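In `COC(=O)[C:8]#[N+:7][N-:5]C.COC(=O)[C:4]#[N:6]>>COC(=O)[c:8]1[n:7][n:5](C)[c:4](C(=O)OC)[n:6]1`, the bonds that have to be made are C8-N6 and N5-C4, and no link between two atoms has to be broken outright.

The step drawn here, read from left to right, is a 1,3-dipolar cycloaddition of a nitrile imine to a nitrile.

What are the two molecules on the left? In the nitrile imine, C8 is triply bonded to N7, which bears a formal positive charge, and N7 is singly bonded to N5, which bears a formal negative charge. In the nitrile, C4 is triply bonded to N6.

What sits at the reacting atoms? C8 and C4 each carry a methyl ester group, attached through its carbonyl carbon. N5 carries a methyl group, and N6 carries no substituent.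

Which atoms do the new bonds join? C8-N6 joins the carbon end of the nitrile imine to the nitrogen of the nitrile. N5-C4 joins the nitrogen end of the nitrile imine to the carbon of the nitrile.

What stands on the right? The product is a neutral five-membered ring of C8, N7, N5, C4 and N6. C8-N7 and N6-C4, drawn as triple bonds on the left, are ring bonds here.

Electronic energies in the gas phase are used throughout; reaction energies are differences between the separate, relaxed molecules of the two sides; both levels are run on one set of geometries, from B3LYP-D3(BJ)/def2-SVP. This step's reaction energy reads -84.6 kcal/mol at B3LYP/def2-SVP and -90.4 kcal/mol at B3LYP-D3(BJ)/def2-SVP: the reaction energy shifts by -5.8 kcal/mol. Over 63 counted steps of this class, the same change of level shifts the reaction energy by -6.2 kcal/mol in the median, by -7.2 kcal/mol to -4.5 kcal/mol in eight of ten; this step is among those counted and lies inside that span. For a further step of this class, the class's rule gives that step's reaction energy at B3LYP-D3(BJ)/def2-SVP as the one at B3LYP/def2-SVP less 6.2 kcal/mol, allowing 1.7 kcal/mol, that span's farthest reach from its median; that margin is on the change of level alone. For this step the rule yields -84.6 kcal/mol less 6.2 kcal/mol, that is -90.8 kcal/mol, against -90.4 kcal/mol at B3LYP-D3(BJ)/def2-SVP, a gap of 0.4 kcal/mol, inside the margin.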